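Question: in the step `C#C[C:1]([C@@H]1[NH:9][CH2:8]1)=[O:5]>>C#C[C@H:1]([C@@H]1[N:9]=[CH:8]1)[OH:5]`, which bonds change, how far has each come at the saddle point, and how high is the barrier?

The reactant `C#C[C:1](=[O:5])[C@H]1[CH2:8][NH:9]1` holds a three-membered ring of two carbons and the nitrogen N9. One ring carbon bears the ketone carbon C1, and C1 also bears an ethynyl group. The other ring carbon is C8, a methylene group that carries H8. N9 carries H9. The carbonyl oxygen is O5. In the product `C#C[C@@H:1]([OH:5])[C@H]1[CH:8]=[N:9]1` both hydrogens sit on the former carbonyl group. Four bonds to hydrogen have to change: C1-H8 forms, O5-H9 forms, C8-H8 breaks and N9-H9 breaks. As drawn, C8-N9 rises to a double bond and O5-C1 drops to a single bond. The reacting atoms C1, O5, H9, N9, C8 and H8 form a ring of six atoms at the transition state.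

What would one expect from the structures alone? The forecaster reasoned that H9 would go as a proton between two basic heteroatoms. It reasoned that the carbonyl oxygen should accept this proton willingly. The forecaster argued that a shift of H9 toward O5 would build positive charge at C1, so that C1 should become a better acceptor for H8. The forecaster pictured H8 as hydride-like and judged that a hydrogen transfer between two carbons should be costly. It therefore expected the new bond at C1 to be still long at the saddle point while the bond from nitrogen to hydrogen would already be stretched. For the barrier, the forecaster thought that the double bond inside the small ring of the product and the giving up of the carbonyl group would cost energy, and it expected the ethynyl group to help only slightly.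

Now the geometry. The saddle point shows lengths of 1.56 Å for C1-H8 and 1.02 Å for O5-H9 and 1.36 Å for C8-H8 and 1.74 Å for N9-H9 at the transition state. For reference, the calculation gives an N9-H9 distance of 1.02 Å in the reactant as the data set optimised it and a C8-H8 distance of 1.08 Å. On the forming bond at carbon: the blind forecast of 1.45 Å for C1-H8 at the transition state came out 0.11 Å too short, which counts as a hit. On the breaking bond at nitrogen: the forecast of 1.20 Å for N9-H9 came out 0.54 Å too short.

How far has each bond come? For what comes next, bond orders are Wiberg bond orders in the IAO basis and charges are IAO charges, at B3LYP-D3(BJ)/def2-SVP on the data set's geometries. For the hydrogen between the heteroatoms, N9-H9 stands at 81% of its change in bond order at the transition state, and O5-H9 stands at 79% of its change in bond order. For the hydrogen between the carbons, C8-H8 stands at 47% of its change in bond order, and C1-H8 stands at 39% of its change in bond order. On which of the two compared bonds is further along: the blind forecast that N9-H9 would be further along than C1-H8 at the transition state holds: at the transition state, C1-H8 is less advanced than N9-H9. The two skeletal bonds are found as C8-N9 with a bond order of 1.37 at the transition state and O5-C1 with a bond order of 1.25. Does H8 carry hydride character? The calculation gives H8 with a charge of 0.14 e in the reactant as the data set optimised it and H8 with a charge of 0.06 e at the transition state. On the position of the saddle point, on average the four forming and breaking bonds stand at 62% of their change in bond order, and the transition state is late. The vibrational analysis gives a single imaginary frequency of 1457i cm-1.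

Only the energies remain. Here energies are given in electronic energy at ωB97X-D3/def2-TZVP in the gas phase, unless something else is named, and a barrier is counted from the reactant as the data set optimised it. The energies at ωB97X-D3/def2-TZVP are those of the data set of Grambow, Pattanaik and Green; the set checked that the motion of the imaginary mode fits the bonds that change and reports no path followed down from the saddle point; bond orders, charges and any energy named at B3LYP-D3(BJ)/def2-SVP are ours, on the data set's geometries. The calculation gives a barrier of 88.0 kcal/mol in electronic energy at ωB97X-D3/def2-TZVP in the gas phase (above the reactant as the data set optimised it). On this height: the blind forecast of 42.0 kcal/mol for the barrier in electronic energy at ωB97X-D3/def2-TZVP in the gas phase (above the reactant as the data set optimised it) came out 46.0 kcal/mol too low. Comparing the two sides, the calculation gives a reaction energy of 26.1 kcal/mol in electronic energy at ωB97X-D3/def2-TZVP in the gas phase (between the two sides as the data set optimised them). For the back reaction it gives a reverse barrier of 61.9 kcal/mol in electronic energy at ωB97X-D3/def2-TZVP in the gas phase (above the product as the data set optimised it).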